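`N#Cc1cccc([N:5]=[N+:7]=[N-:2])c1.C[C:4](C(=O)C(F)(F)F)=[CH2:6]`

Two bonds have to be made in this step, N5-C4 and N2-C6. In the azide, `N#Cc1cccc([N:5]=[N+:7]=[N-:2])c1`, N5 is the nitrogen that carries the benzene ring, N7 is the central nitrogen and N2 the terminal one; the ring bears a cyano group meta to the azide. In the alkene, `[CH2:6]=[C:4](C)C(=O)C(F)(F)F`, C4 carries a methyl group and a trifluoroacetyl group, and C6 is the methylene end. The change as drawn is `N#Cc1cccc([N:5]=[N+:7]=[N-:2])c1.C[C:4](C(=O)C(F)(F)F)=[CH2:6]>>C[C@@:4]1(C(=O)C(F)(F)F)[N:5](c2cccc(C#N)c2)[N:7]=[N:2][CH2:6]1`. The step drawn here, read from left to right, is a 1,3-dipolar cycloaddition of an azide to an alkene.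

The drawing shows no bond that is lost altogether. C4-C6 drops to a single bond, and N5-N7 drops to a single bond. N7-N2 is drawn double on both sides of the arrow, so the drawing alone assigns it no change. The azide is drawn with a formal positive charge on N7 and a formal negative charge on N2; the product, `C[C@:4]1(C(=O)C(F)(F)F)[CH2:6][N:2]=[N:7][N:5]1c1cccc(C#N)c1`, is drawn with neither. That product holds a ring of five atoms: C4, N5, N7, N2 and C6. C4 is now a stereocentre bearing the methyl group, the trifluoroacetyl group, N5 and C6, and N5 keeps its benzene ring. The drawing leaves open where the transition state lies, how high it stands and how N5-C4 and N2-C6 share the path.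

For the numbers that now come in, energies are given in electronic energy at B3LYP-D3(BJ)/def2-SVP in the gas phase and a barrier is counted from the complex of the two partners, unless something else is named. Likewise, the bond orders are of Wiberg's kind, in the IAO basis.

The atoms to watch are N5 and C4 on one side and N2 and C6 on the other. In the calculation, 4% of the way along the stretch of the path in which the bonds change, the electronic energy at B3LYP-D3(BJ)/def2-SVP in the gas phase lies 9.1 kcal/mol above the complex of the two partners; N5-C4 measures 2.57 Å (bond order 0.04), N2-C6 measures 2.49 Å (0.08).

Where does the transition state lie? The transition state comes at 42% of the stretch of the path in which the bonds change. Carrying N5, C4, N2 and C6 to that saddle point takes an 18.8 kcal/mol barrier in electronic energy above the complex of the two partners at B3LYP-D3(BJ)/def2-SVP in the gas phase. Beside it stands a 23.5 kcal/mol barrier in electronic energy above the complex of the two partners at ωB97M-V/def2-TZVP//B3LYP-D3(BJ)/def2-SVP in the gas phase.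

How far have the bond changes come at that saddle point? Judged by how far the bond changes have come at the transition state, 37% on average (under 40% early, over 60% late), the transition state is early; the per cent of the stretch says where it lies on the way, which is another measure. Which of N5-C4 and N2-C6 has come further there? At the transition state, N5-C4 is less advanced than N2-C6.

Do N5-C4 and N2-C6 change together or one after the other? Along the path N2-C6 changes before N5-C4. In numbers, N2-C6 reaches half of its change at 43% of the stretch of the path in which the bonds change, and N5-C4 reaches half of its change at 65% of that stretch. Along the path the bonds change in one stage.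

The pair to read next is N2 and C6, with N5 and C4 beside it. Here the calculation finds that 75% of the way along the stretch of the path in which the bonds change, the electronic energy at B3LYP-D3(BJ)/def2-SVP in the gas phase lies 8.1 kcal/mol above the complex of the two partners; N5-C4 measures 1.93 Å (bond order 0.59), N2-C6 measures 1.53 Å (0.92). At 75% of that stretch the path is not yet at its end: the energy there lies 22.4 kcal/mol above the minimum at the product end of the path. The step shows a reaction energy that comes to -14.3 kcal/mol in electronic energy between the minima at the two ends of the path at B3LYP-D3(BJ)/def2-SVP in the gas phase.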